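How far along its path does the saddle point of the step `C[C:8]#[N+:7][S-:2].CO[C@@H](C)[CH:4]=[O:1]>>CO[C@@H](C)[C@H:4]1[S:2][N:7]=[C:8](C)[O:1]1` lie, and where does that stand among the steps of its class?

Two bonds have to be made: C8-O1 forms and S2-C4 forms. In the drawing no bond breaks outright: every atom keeps its old neighbours. O1-C4 drops to a single bond, and C8-N7, drawn triple in `C[C:8]#[N+:7][S-:2]`, is drawn double in `CO[C@@H](C)[C@@H:4]1[O:1][C:8](C)=[N:7][S:2]1`. One molecule is the nitrile sulfide `C[C:8]#[N+:7][S-:2]`, a chain of three heavy atoms, C8, N7 and S2, with a methyl group on C8. The other is the aldehyde `CO[C@@H](C)[CH:4]=[O:1]`, whose carbonyl group is C4 and O1.

As drawn, from left to right, this step is a 1,3-dipolar cycloaddition of a nitrile sulfide to a carbonyl group.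

Now the step atom by atom. In the nitrile sulfide, N7 carries a formal positive charge and S2 a formal negative charge. C8 is bonded to its methyl group and to N7. N7 stands in the middle of the chain and bears no substituent. S2 is the terminal atom at the other end and bears no substituent either. In the aldehyde, O1 is the terminal carbonyl oxygen. C4 is the carbonyl carbon, and it bears one hydrogen and a side chain. The side-chain carbon bonded to C4 is a stereocentre, and it bears a methoxy group, a methyl group and a hydrogen. The two ends of the chain go to the two atoms of the carbonyl group, and the drawing fixes which goes where: the sulfur end S2 goes to the carbonyl carbon C4, and the carbon end C8 goes to the carbonyl oxygen O1.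

The product holds a five-membered ring that runs C4, S2, N7, C8, O1 and back to C4. In this ring C8 keeps its methyl group and is drawn double to N7. C4 keeps its hydrogen and is now a stereocentre too, bonded to O1 and S2. The atoms of the product are drawn free of formal charge. The side chain on C4 keeps its methoxy group and its methyl group.

Counted from the complex of the two partners, the energies are electronic, at B3LYP-D3(BJ)/def2-SVP in the gas phase; how far a bond has come is measured by the share made of its change in Wiberg bond order from end to end of the path. The barrier comes to 8.7 kcal/mol, the reaction energy to -26.3 kcal/mol. The saddle point has C8-O1 at 1.99 Å (bond order 0.28) and S2-C4 at 2.51 Å (bond order 0.39). At the saddle point the two forming bonds have come 34% of their way on the mean; its class, 66 steps computed alike, has a median of 32%, with eight of ten from 29% to 34%: this step lies at the upper edge of that span, within a point of its end. Cut in two at their median reaction energy, -23.5 kcal/mol, these steps stand so: the more downhill half has its saddle points at a median of 31%, the other half at 32%: within a point of each other: in this class the two halves do not part; this step is of the more downhill half. The 167 classes computed alike, cut in three by their median reaction energies: in the most downhill third (-107.9 kcal/mol to -35.0 kcal/mol) the classes' saddle points lie at a median of 26%, in the middle third at 39%, in the third at the uphill end (-7.8 kcal/mol to +38.4 kcal/mol) at 51%; this step's class, at -23.5 kcal/mol, is of the middle third; for related steps textbooks know this direction, the more downhill the earlier the saddle point, as the Hammond postulate. In this step's class the bonds have come within 3 points of the class's median in eight of ten or more of the steps: so much to allow for on a next step of the class. On the same geometries the more reliable ωB97M-V/def2-TZVP gives this step a reaction energy of -34.9 kcal/mol. At ωB97M-V/def2-TZVP the median reaction energy for this step's class would be about -36 kcal/mol in place of -23.5 kcal/mol.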